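`Cl[c:4]1o[cH:3][cH:6][cH:8]1.C[N:5]=[O:2]`

A chlorine atom sits on C4 of `Cl[c:4]1o[cH:3][cH:6][cH:8]1`, and C4 is also bonded to the ring oxygen and to C8. The other carbon next to the ring oxygen, C3, carries a hydrogen atom, and C6 and C8, which lie between C3 and C4, carry one hydrogen atom each. The molecule is chlorofuran, a five-membered ring of one oxygen atom and four carbon atoms. As drawn, its double bonds are C3-C6 and C8-C4, joined through the single bond C6-C8. The two ends of this four-carbon stretch, C3 and C4, differ in their substituents: hydrogen on C3, chlorine on C4. The partner, `C[N:5]=[O:2]`, is nitrosomethane: a methyl group stands on N5, and N5 is doubly bonded to the terminal oxygen O2.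

The new bond C3-N5 forms at the hydrogen-bearing end, and the new bond C4-O2 forms at the chlorine-bearing end. In the same step C3-C6 drops to a single bond, C8-C4 drops to a single bond, C6-C8 rises to a double bond, and N5-O2 drops to a single bond. At the transition state, on the endo approach, the reacting atoms C3, C6, C8, C4, O2 and N5 form a ring of six atoms.

The product, `C[N:5]1[O:2][C@:4]2(Cl)[CH:8]=[CH:6][C@H:3]1O2`, is bicyclic. Its bridgehead atoms C3 and C4 are linked by three bridges: the ring oxygen, the pair C6 and C8, and the pair N5 and O2. The chlorine atom remains on C4, which now also bears two oxygen atoms and C8. The hydrogen atom remains on C3, next to N5 and the ring oxygen, and the methyl group remains on N5.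

For this reaction's class there is a card, counted over 34 reactions that we computed ourselves; as drawn, each is a hetero-Diels-Alder reaction of a diene with a heterodienophile, and each has a path that joins its two ends; all of them are computed here along the path that takes the endo approach, form pairings other than those of a cyclopentadiene, a furan, butadiene, a 1-substituted open-chain diene or a 2-substituted open-chain diene with an aliphatic aldehyde, and have 7 to 9 non-hydrogen atoms in all. At ωB97M-V/def2-TZVP//B3LYP-D3(BJ)/def2-SVP in the gas phase, all energies are electronic; a barrier counts from the separated molecules. On the card the middle eight tenths of the barriers run from 11.8 kcal/mol to 19.4 kcal/mol, around a median of 13.6 kcal/mol. How far such an estimate carries, the members show: left out in turn and given the median of the others, they are missed by 2.8 kcal/mol on the mean; for 59% of them the estimate lies within two kcal/mol. Left out in its turn, this reaction is given 13.5 kcal/mol. Its calculated barrier is 18.4 kcal/mol. This barrier lies inside the span in which eight of ten of the card's barriers lie. The estimate came out 4.9 kcal/mol too low, a miss larger than the card's mean error of 2.8 kcal/mol. At the saddle point, for C3-N5 eight of ten of the card's reactions have 1.66 Å to 1.97 Å, the card estimates 1.93 Å, and the calculation gives 1.66 Å; for C4-O2 eight of ten of the card's reactions have 2.06 Å to 2.64 Å, the card estimates 2.57 Å, and the calculation gives 2.08 Å. Judged by how far the bond changes have come, the transition state is central.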